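`COC(=O)[C:2](C#N)=[N+:9]=[N-:8].CO[C:3]#[CH:1]`

Nothing about this reaction is taken on trust here; each claim waits for its number.

The ring in which the bonds change has five atoms: C2, N9, N8, C1 and C3. Three of them come from the diazo compound `COC(=O)[C:2](C#N)=[N+:9]=[N-:8]`, where C2 carries a methyl ester group and a cyano group and is joined to N9, which is joined in turn to the terminal N8. The other two come from the alkyne `CO[C:3]#[CH:1]`, where C3 bears a methoxy group and C1 bears a hydrogen. The product is `COC(=O)[C@:2]1(C#N)[N:9]=[N:8][CH:1]=[C:3]1OC`. Reading one drawing against the other, C2-C3 forms and N8-C1 forms, so a ring closes. Within the ring, C2-N9 drops to a single bond and C3-C1 drops to a double bond. C2 ends with four different neighbours: the ester carbon, the cyano carbon, N9 and C3.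

The drawings leave several things open. Is there a stop on the way from reactants to product? Where on the path does the transition state lie? How high is it? And where do the two new bonds stand at each place that can be inspected?

Two conventions have to be fixed, or the numbers mean nothing. On the first, the charges are IAO charges and the bond orders are of Wiberg's kind, in the IAO basis. On the second, energies are given in electronic energy at B3LYP-D3(BJ)/def2-SVP in the gas phase, unless something else is named, and a barrier is counted from the complex of the two partners.

Does the ring close in a single passage? According to the calculation, the path runs in one stage.

What has to be known next is the state of the two contacts on the way up, at C2 and C3 on one side of the ring and at N8 and C1 on the other. The computed path shows that at 25% of the stretch of the path in which the bonds change the electronic energy at B3LYP-D3(BJ)/def2-SVP in the gas phase is 23.8 kcal/mol above the complex of the two partners, with C2-C3 at 2.33 Å (bond order 0.19), N8-C1 at 2.25 Å (0.23).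

Is that already the top? The search for the saddle point finds that the transition state comes at 32% of the stretch of the path in which the bonds change. How is that position to be graded? Here judged by how far the bond changes have come, the transition state is early.

Then the height of the top. The path's own level yields a barrier in electronic energy above the complex of the two partners at B3LYP-D3(BJ)/def2-SVP in the gas phase that comes to 24.4 kcal/mol. A sceptic asks for a second opinion on the same geometry, and it is a barrier in electronic energy above the complex of the two partners at ωB97M-V/def2-TZVP//B3LYP-D3(BJ)/def2-SVP in the gas phase that comes to 27.0 kcal/mol.

Do the two new bonds change as a pair or in turn? All that can be said is where each passes its midpoint: C2-C3 reaches half of its change at 48% of the stretch of the path in which the bonds change, and N8-C1 reaches half of its change at 50% of that stretch.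

What remains to be asked is how the molecule looks at the product end, where the two contacts of the five-membered ring can be checked against ordinary bonds and the energy against the starting complex. There, at 96% of the stretch of the path in which the bonds change the electronic energy at B3LYP-D3(BJ)/def2-SVP in the gas phase is 29.0 kcal/mol below the complex of the two partners, with C2-C3 at 1.60 Å (bond order 0.90), N8-C1 at 1.51 Å (1.05).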